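Question: when dihydrogen adds to the isocyanate `O=C=NC(O)O` to give `O=CNC(O)O`, which bonds change, what does the saddle point look like, and how high is the barrier?

The labelled reaction is `O=[C:6]=[N:9]C(O)O.[H][H]>>O=[CH:6][NH:9]C(O)O`. C6 carries a doubly bonded oxygen on one side and the doubly bonded N9 on the other. N9 bears a carbon with two hydroxyl groups. The second reactant is dihydrogen, Ha-Hb, with nothing attached to either atom. Comparing the two sides as drawn, C6-Hb forms, N9-Ha forms and Ha-Hb breaks, while N9-C6 drops to a single bond. The four reacting atoms C6, N9, Ha and Hb make up a ring of four atoms at the transition state.

What would one expect from the structures alone? The forecaster reasoned that nothing helps to polarise the strong bond of dihydrogen and that a four-centre arrangement is electronically unfavourable, so the barrier should be high. The forecaster argued that two features should reduce it: C6, set between oxygen and nitrogen, should take Hb with hydride character, and the lone pair on N9 should take Ha with proton character. The forecaster thought that bending the isocyanate at C6 would cost energy, and that the formation of a stabilised formamide should help. The dihydroxymethyl group on N9 was expected to change the barrier only slightly. For the geometry, the forecaster pictured dihydrogen as clearly stretched but not cleaved, with the contact from Ha to N9 expected to be much longer than in the product. The forecaster concluded that Ha-Hb should have lost more than N9-Ha had gained, partly because Hb was thought to draw electron density towards C6.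

The energies are electronic energies at B3LYP-D3/TZVP in the gas phase, each side as the set optimised it, each molecule on its own: the energies and the saddle point come from the RGD1 data set, which assigned the saddle point to this reaction with a trained classifier and reports no path followed from it at a DFT level. Ours are the bond orders (Wiberg, IAO basis) and the IAO charges, at B3LYP-D3(BJ)/def2-SVP on the set's geometries.

The optimised saddle point has C6-Hb at 1.47 Å and N9-Ha at 1.39 Å and Ha-Hb at 0.99 Å at the transition state. For the nitrogen contact, the forecast of 1.38 Å for N9-Ha is 0.01 Å shorter than the calculated value and counts as a hit. The forecast of 1.03 Å for Ha-Hb is 0.04 Å longer than the calculated value and counts as a hit.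

How far has each bond come? In bond orders the four-membered ring shows a bond order of 0.39 for C6-Hb, a bond order of 0.33 for N9-Ha and a bond order of 0.34 for Ha-Hb. The bond between the two heavy atoms keeps a bond order of 1.53 for N9-C6. As shares of the change, C6-Hb stands at 43% of its change in bond order. On the breaking bond against the new bond to nitrogen: the forecast that Ha-Hb would be further along than N9-Ha at the transition state holds: Ha-Hb is further along than N9-Ha at the transition state; by the shares of their change, 66% for Ha-Hb and 37% for N9-Ha. Over all three, the three forming and breaking bonds have made 49% of their change in bond order on average, and the saddle point is central.

Now the energies. The calculation finds a barrier above the separate reactants that comes to 59.3 kcal/mol. The blind forecast of 62.0 kcal/mol for the barrier lies 2.7 kcal/mol over the calculated value. The comparison of the two sides yields a reaction energy of -27.8 kcal/mol. The back reaction faces a reverse barrier above the product that comes to 87.1 kcal/mol.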